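`C1C(C(F)(F)F)(c2sc(nn2)-c2c([c:5]([n:1]([n:9]2)-[c:3]2[c:10]([C:4](F)([F:11])F)[cH:7]cc[cH:2]2)-[c:8]2ccc(Br)cc2)Cn2cncn2)CC1`

The core of this molecule is a pyrazole ring, and its nitrogen N1 is bonded to C3 of a benzene ring. A bromophenyl ring joins the pyrazole through the bond C5-C8. The next pyrazole carbon holds a triazole ring through a methylene link. The pyrazole carbon beside N9 holds a thiadiazole ring, which in turn holds a cyclobutane ring bearing its own trifluoromethyl group. The whole structure is `C1C(C(F)(F)F)(c2sc(nn2)-c2c([c:5]([n:1]([n:9]2)-[c:3]2[c:10]([C:4](F)([F:11])F)[cH:7]cc[cH:2]2)-[c:8]2ccc(Br)cc2)Cn2cncn2)CC1`. The moving part is the bond N1-C3, and the benzene ring is the part that swings. The step is a turn about the bond between two aromatic rings, by way of the flat form. Next to the axis, C10 bears a trifluoromethyl group, C2 bears a hydrogen, C5 bears an aryl ring and N9 is bare. The neural network potential OrbMol v2 supplied the energies and structures.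

The forecaster reasoned that the trifluoromethyl group and the bromophenyl ring together pushed the moving ring towards a right angle at the start, stopping short of it because some conjugation and an offset face-to-edge contact survived. It took the specified crossing as the easier of those available, with the trifluoromethyl group passing the small N9 and H2 passing C5. It still judged that crossing costly, for the fluorines met the lone pair of N9 while H2 pressed against C8, whose ring had to turn away and bend outward. Relief, it thought, came from rotation of the trifluoromethyl group, from splaying of the outer angles at N1 and C3, and from bending out of the plane. It allowed for little regained conjugation in the strained flat form. It set aside the distant triazole and thiadiazole groups as hardly relevant, and it settled on a moderate barrier.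

The calculation followed the turn from start to end. The twist of one ring against the other reads 3° at the saddle point, against about 60° in the form it leaves and about 65° in the form it reaches. The forecast of 72° for the twist at the start was about 12° too wide. At the transition state C5 faces C2 and N9 faces C10. The torsion C5-N1-C3-C10 is -176° at the saddle. The potential was built to copy ωB97M-V with def2-TZVPD. Where C5 passes C2, the nearest approach is C8···H2 at 2.21 Å. At the transition state, where N9 meets C10, N9···F11 is down to 2.63 Å. In the form it leaves the angle N1-C3-C10 is 121°, at the transition state 124°, in the form it reaches 121°. At the transition state the dihedral angle F11-C4-C10-C7 comes to -120°, and a turn about C4-C10 comes with the motion. C5-C8 turns as well on the way.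

Barriers start from the starting minimum, in gas-phase electronic energy, unless said otherwise. The turn demands a climb of 11.5 kcal/mol in electronic energy to the saddle point. The path was followed from one initial conformer. On the barrier in electronic energy the forecaster said 12.0 kcal/mol, which is 0.5 kcal/mol too high. Adding thermal terms yields a barrier of 11.9 kcal/mol in free energy at 298 K, low modes treated after Grimme. The profile also contains a return barrier of 8.9 kcal/mol in electronic energy. The step ends 2.6 kcal/mol above its start in electronic energy. The free energy of the step at 298 K comes to 1.8 kcal/mol. The passage with C5 facing C10 was not computed.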